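Question: in the step `c1ccc([C:3]#[N+:5][CH2-:6])cc1.COCC[C:9]#[CH:4]>>COCC[C:9]1=[CH:4][CH2:6][N:5]=[C:3]1c1ccccc1`, which bonds are new on the product side, which are gone, and what reaction energy does the step have?

In `[CH2-:6][N+:5]#[C:3]c1ccccc1` a phenyl ring sits on C3, N5 carries the formal positive charge, and C6 is a methylene end with the formal negative charge. In `[CH:4]#[C:9]CCOC` a two-carbon chain ending in a methoxy group sits on C9, and C4 is the terminal carbon of the triple bond, with one hydrogen. As drawn, from left to right, this step is a 1,3-dipolar cycloaddition of a nitrile ylide to an alkyne.

The ylide brings three atoms in a row, C3, N5 and C6, and the alkyne brings two, C9 and C4. The product `COCC[C:9]1=[CH:4][CH2:6][N:5]=[C:3]1c1ccccc1` is a single neutral molecule with a five-membered ring that holds one nitrogen atom. Two bonds form. C3-C9 joins the phenyl-bearing carbon to the chain-bearing carbon, and C6-C4 joins the methylene end to the terminal carbon of the alkyne. No bond is gone outright. C9-C4, a triple bond in the alkyne, is a double bond in the product, and the carbon-nitrogen triple bond of the ylide is drawn as a double bond on the product side. The formal charges on N5 and C6 are absent from the product, where C6 is the one ring atom outside a double bond.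

The level is B3LYP-D3(BJ)/def2-SVP in the gas phase, for geometries and harmonic frequencies too; in this class two molecules become one; both reaction energies are taken between the separate, relaxed molecules of the two sides, the reactant side's energy being taken off the product side's. The electronic reaction energy of this step, -90.9 kcal/mol, becomes -85.2 kcal/mol with zero-point energy: the correction amounts to +5.7 kcal/mol. Every vibration keeps some energy even at absolute zero, its zero-point energy; two molecules end as one, so free motion has turned into further vibrations, and the product side holds more zero-point energy. Class aside, over 22,029 computed steps in which two molecules become one, none larger than 28 non-hydrogen atoms, the median correction is +4.5 kcal/mol, four in five from +3.4 kcal/mol to +5.6 kcal/mol; without a class to go by, the estimate is the electronic reaction energy plus 4.5 kcal/mol, give or take 1.1 kcal/mol. That margin comes from the classes counted, most of them cycloadditions, and holds less often outside them. The 296 steps counted for this class have their median correction at +5.7 kcal/mol, and four in five of the corrections lie between +5.4 kcal/mol and +6.4 kcal/mol; this step's own correction lies inside that range. With the class known, add 5.7 kcal/mol to a further step's electronic reaction energy to get the one with zero-point energy, with a margin of 0.7 kcal/mol, that range's farthest reach from its median; what the margin covers is the correction's spread, not the error of a reaction energy. The coarser rule, worked on this step, gives -86.4 kcal/mol where the calculation has -85.2 kcal/mol: 1.2 kcal/mol apart, outside the coarser rule's margin of 1.1 kcal/mol. The class's rule on this step: -90.9 kcal/mol plus 5.7 kcal/mol gives -85.2 kcal/mol, which is the computed value to the tenth; on this step the class's rule is the closer of the two.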